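Start with what is attached to what in `C/[C:3](=[N:5]\c1cccc(F)c1)[O:4][c:9]1ccccc1>>C[C:3]([N:5](c1cccc(F)c1)[c:9]1ccccc1)=[O:4]`. On the left, C3 carries a methyl group and has two other neighbours: N5 through a double bond and O4 through a single bond. N5 carries a phenyl ring with one fluorine, meta to the nitrogen. O4 carries a plain phenyl ring, joined through its ring carbon C9. So the left-hand molecule has one aryl group on each heteroatom, and a single carbon links the two heteroatoms.

On the right, the methyl group is still on C3 and the fluorinated ring is still on N5. The plain phenyl ring now stands on N5, through the same carbon C9. O4 is now a carbonyl oxygen, bound to C3 alone. N5 carries both aryl groups and C3, and the product is an amide.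

One molecule goes in and one molecule comes out, with nothing added and nothing lost. This is a shift of a phenyl group from oxygen to nitrogen, across the carbon that links them. The heart of the step is C9: this ring carbon trades oxygen for nitrogen and stays in its ring. The carbon-nitrogen double bond on the left gives way to a carbon-oxygen double bond on the right. The fluorine stands on a ring carbon that takes no part in any of these bond changes.

How high is the barrier to this shift?

Energies are electronic, at B3LYP-D3(BJ)/def2-SVP; the barrier is counted from the minimum at the reactant end of the path; each number in a solvent rests on single points at the gas-phase geometries and is set against the gas phase; 0.5 kcal/mol or less counts as about the same. For this phenyl shift the calculation gives a barrier of 42.1 kcal/mol in the gas phase. Acetonitrile lowers the barrier by 1.1 kcal/mol in the conductor-like model and lowers it by 1.5 kcal/mol in SMD. Toluene lowers the barrier by 0.6 kcal/mol in the conductor-like model and lowers it by 1.0 kcal/mol in SMD. In the conductor-like model the barrier comes out about the same in acetonitrile and in toluene: 0.5 kcal/mol apart. Charges are IAO charges. The labelled atoms are C3, the carbon bearing the methyl group, O4, N5 and C9, the ring carbon that starts on O4 and ends on N5; C9-N5 forms, C9-O4 breaks, O4-C3 rises to a double bond and C3-N5 drops to a single bond. The labelled atoms bear about as much charge, whatever its sign, at the transition state as at the reactant end of the path. In every 100 steps computed alike whose labelled atoms bear about as much charge, signs aside, at the transition state, acetonitrile in the conductor-like model lowers the barrier in 46, raises it in 18 and leaves it about the same in 36: this step belongs to the 46 with the lower barrier; in SMD acetonitrile lowers this step's barrier.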